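Swap the group on a carbon that is about to gain a bond: what becomes of the barrier, and which of the two new bonds responds?

Here is the reaction for the cyclopropyl member: `O=c1o[cH:3][cH:4][cH:5][cH:6]1.C1CC1[CH:9]=[CH2:2]>>O=C1O[C@H:3]2[CH:4]=[CH:5][C@@H:6]1[CH2:2][C@H:9]2C1CC1`. Read the labels with me. The ring of `O=c1[cH:6][cH:5][cH:4][cH:3]o1` has six atoms; C6 stands next to the carbonyl carbon, and C3 next to the ring oxygen. In the partner, C2 is the methylene end of the double bond, and C9 is the carbon that carries the cyclopropyl group. Two bonds form, C6-C2 and C3-C9. In the drawn product, C5-C4 rises to a double bond, while C6-C5, C4-C3 and C2-C9 each drop to a single bond.

Now make the one change. The partner becomes `[CH2:2]=[CH:9]c1ncco1`, and C9 carries an oxazol-2-yl group. You see that the group sits directly on an atom that gains a bond. What does this do to the barrier? And what happens at each end of the partner?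

For the energies, note that barriers are counted from the separated molecules; unless something else is named they are given in electronic energy, in the gas phase, at ωB97M-V/def2-TZVP//B3LYP-D3(BJ)/def2-SVP. Going from the cyclopropyl member to the oxazol-2-yl member lowers the barrier in electronic energy above the separated molecules at ωB97M-V/def2-TZVP//B3LYP-D3(BJ)/def2-SVP in the gas phase by 1.8 kcal/mol, from 21.5 kcal/mol to 19.7 kcal/mol.

To open up the two transition states, you need one convention: bond orders are Wiberg bond orders in the IAO basis, at B3LYP-D3(BJ)/def2-SVP. Start at C9, where the group sits. How far has C3-C9 come, and how far has the pair of forming bonds come? The two members are about the same in the mean share of their change in bond order that the two forming bonds have made and the share of its change in bond order that C3-C9 has made, all at the transition state.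

Now go to the methylene end. How far has C6-C2 come? The share of its change in bond order that C6-C2 has made at the transition state of the cyclopropyl member, 40%, is smaller than that at the transition state of the oxazol-2-yl member, 47%. And how do the two bonds stand in the cyclopropyl member? At the transition state of the cyclopropyl member, C6-C2 and C3-C9 are about equally far along.

How evenly do the bonds change across the pair? The synchronicity at the transition state of the oxazol-2-yl member, 0.87, is smaller than that at the transition state of the cyclopropyl member, 0.99.

Where does each step end? The reaction energy in electronic energy between the separate, relaxed molecules of the two sides at ωB97M-V/def2-TZVP//B3LYP-D3(BJ)/def2-SVP in the gas phase for the oxazol-2-yl member, -28.9 kcal/mol, is higher than that for the cyclopropyl member, -30.5 kcal/mol.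

Finally, set a second pair of barriers beside the first and judge for yourself what the method does to the effect: the barrier in electronic energy above the separated molecules at B3LYP-D3(BJ)/def2-SVP in the gas phase for the cyclopropyl member, 17.6 kcal/mol, is higher than that for the oxazol-2-yl member, 15.4 kcal/mol.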